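`[CH2:1]=[O+:2][O-:4].CC(=O)O[C:5]1=[CH:3]CCC1`

Note for later, straight off the drawing: C5 of the alkene carries an acetoxy group through the ester oxygen, C3 next to it carries one hydrogen, and on the other partner C1 is a methylene end doubly bonded to O2, with O4 as the terminal oxygen. The step as drawn: `[CH2:1]=[O+:2][O-:4].CC(=O)O[C:5]1=[CH:3]CCC1>>CC(=O)O[C@:5]12CCC[C@H:3]1[O:4][O:2][CH2:1]2`. As drawn, from left to right, this step is a 1,3-dipolar cycloaddition of a carbonyl oxide to an alkene. The ring that holds the reacting double bond sits under the dipole's middle atom, and the group on that ring's reacting carbon points away from that atom. The left side holds two molecules. The carbonyl oxide has a formal plus charge on its middle oxygen and a formal minus charge on its terminal oxygen. The alkene is an enol acetate built on a five-membered carbon ring. The right side holds one molecule, a bicyclic peroxide with no formal charges. Two bonds are new there: C1-C5 forms between the methylene carbon and the acetoxy-bearing carbon, and O4-C3 forms between the terminal oxygen and the ring carbon with the hydrogen. C1-O2 drops to a single bond, and C5-C3 drops to a single bond. The new ring has five atoms, three carbons and two oxygens, and it shares one edge with the carbon ring. That shared edge is C5-C3. In the product, C5 has no hydrogen, and both C5 and C3 are drawn as stereocentres. A reaction energy is the difference between the separate, relaxed molecules of the two sides; the two levels differ in how the energy is computed, not in the structures: the geometries are those of B3LYP-D3(BJ)/def2-SVP; the comparison is of electronic energies in the gas phase. The reaction energy of this step is -71.3 kcal/mol at B3LYP-D3(BJ)/def2-SVP, -64.9 kcal/mol at B3LYP-D3(BJ)/def2-TZVP: a shift of +6.4 kcal/mol. In this class, with 241 steps counted, the median shift is +7.1 kcal/mol, with eight of ten between +6.5 kcal/mol and +8.1 kcal/mol; not among those counted, this step lies under that span. As to a further step of the class, the reaction energy at B3LYP-D3(BJ)/def2-TZVP is estimated as the one at B3LYP-D3(BJ)/def2-SVP plus 7.1 kcal/mol; 1.0 kcal/mol is the margin, as far as that span reaches from the median; that margin is on the change of level alone. For this step the rule yields -71.3 kcal/mol plus 7.1 kcal/mol, that is -64.2 kcal/mol; the calculation at B3LYP-D3(BJ)/def2-TZVP has -64.9 kcal/mol; the two values lie 0.7 kcal/mol apart, inside the margin; since the margin is the span's longer side, a step beyond the end nearer the median can still lie inside it. For steps of this kind the more reliable ωB97M-V/def2-TZVP puts the reaction energy about 11 kcal/mol lower than B3LYP-D3(BJ)/def2-TZVP does, which would make it about -76 kcal/mol for this step.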